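Reading the drawings first. The dipole `CC/[CH:4]=[N+:9](/C)[O-:3]` has an ethyl group on C4 and a methyl group on N9; O3 carries the formal negative charge and N9 the positive one. The alkene `CO/[CH:5]=[CH:8]/C` has a methoxy group on C5 and a methyl group on C8, trans across the double bond.

The reacting ends are C4 and O3 on the dipole and C5 and C8 on the alkene, so two new bonds close a ring of five atoms: O3, N9, C4 and the two alkene carbons. Two pairings are possible. One joins C4 to C5 and O3 to C8, as in `CC/[CH:4]=[N+:9](/C)[O-:3].CO/[CH:5]=[CH:8]/C>>CC[C@H:4]1[N:9](C)[O:3][C@@H:8](C)[C@@H:5]1OC`. The other joins C4 to C8 and O3 to C5, as in `CC/[CH:4]=[N+:9](/C)[O-:3].CO/[CH:5]=[CH:8]/C>>CC[C@H:4]1[N:9](C)[O:3][C@H:5](OC)[C@H:8]1C`. In either pairing the drawn C4-N9 double bond drops to a single bond, and C5-C8 drops to a single bond too. With C4-C5 the methyl-bearing carbon ends up at oxygen; with C4-C8 it ends up at carbon.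

Each pairing comes as an exo and an endo path, with the methyl group on the alkene as the reference group. That makes four paths from the same two molecules: the exo methyl-bearing carbon at oxygen path, the exo methyl-bearing carbon at carbon path, the endo methyl-bearing carbon at oxygen path and the endo methyl-bearing carbon at carbon path.

From the structures one would expect the methoxy group to decide the pairing. The forecaster reasoned that the methoxy lone pair would push electron density onto C8 and leave C5 as the partly positive end. The forecaster reasoned that O3 would attach to C5 and C4 to C8. The reverse pairing should lie clearly higher for both the exo and the endo approach, since it would fight the polarization of both partners. The forecaster judged that exo would come slightly lower than endo in each pairing, since endo would bring the alkene substituent close to the groups on N9 and C4. The forecaster expected that the barriers would rise in this order: exo with C4-C8 and O3-C5, then its endo partner, then exo and endo with C4-C5 and O3-C8.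

Unless something else is named, an energy here is an electronic energy at ωB97M-V/def2-TZVP on geometries from B3LYP-D3(BJ)/def2-SVP in the gas phase and a barrier is counted from the separated molecules. Concerning the ordering of the four barriers, the blind forecast that the barriers would rise in the order the exo methyl-bearing carbon at carbon path, the endo methyl-bearing carbon at carbon path, the exo methyl-bearing carbon at oxygen path and the endo methyl-bearing carbon at oxygen path does not hold: in rising order of the barrier in electronic energy above the separated molecules at ωB97M-V/def2-TZVP//B3LYP-D3(BJ)/def2-SVP in the gas phase: the endo methyl-bearing carbon at carbon path, 14.1 kcal/mol; the exo methyl-bearing carbon at carbon path, 16.9 kcal/mol; the exo methyl-bearing carbon at oxygen path, 18.5 kcal/mol; the endo methyl-bearing carbon at oxygen path, 24.5 kcal/mol.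

Now the transition states themselves, where the reacting atoms form a ring of five atoms on all four paths. The bond orders are of Wiberg's kind, in the IAO basis, at B3LYP-D3(BJ)/def2-SVP.

The exo methyl-bearing carbon at oxygen path joins C4 to the methoxy carbon C5 and O3 to the methyl-bearing C8. C4-C5 has covered 41% of the way to its product bond order at the transition state of the exo methyl-bearing carbon at oxygen path, and O3-C8 has covered 36% of the way to its product bond order. The two forming bonds have made 39% of their change in bond order on average, and the transition state of the exo methyl-bearing carbon at oxygen path is early.

On the exo methyl-bearing carbon at carbon path the partners swap: C4 goes to the methyl-bearing C8 and O3 to the methoxy carbon C5. C4-C8 has covered 42% of the way to its product bond order at the transition state of the exo methyl-bearing carbon at carbon path, and O3-C5 has covered 32% of the way to its product bond order. The two forming bonds have made 37% of their change in bond order on average, and the transition state of the exo methyl-bearing carbon at carbon path is early.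

The endo methyl-bearing carbon at oxygen path makes C4-C5 and O3-C8 again, now in the endo shape. C4-C5 has covered 44% of the way to its product bond order at the transition state of the endo methyl-bearing carbon at oxygen path, and O3-C8 has covered 40% of the way to its product bond order. The two forming bonds have made 42% of their change in bond order on average, and the transition state of the endo methyl-bearing carbon at oxygen path is central.

The endo methyl-bearing carbon at carbon path makes C4-C8 and O3-C5, also in the endo shape. C4-C8 has covered 43% of the way to its product bond order at the transition state of the endo methyl-bearing carbon at carbon path, and O3-C5 has covered 29% of the way to its product bond order. The two forming bonds have made 36% of their change in bond order on average, and the transition state of the endo methyl-bearing carbon at carbon path is early.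

Now the verdict on the two paths that join C4 to C8. The endo methyl-bearing carbon at carbon path is favoured over the exo methyl-bearing carbon at carbon path, of the paths computed. For the gap between them, the barrier in electronic energy above the separated molecules at ωB97M-V/def2-TZVP//B3LYP-D3(BJ)/def2-SVP in the gas phase of the exo methyl-bearing carbon at carbon path lies 2.8 kcal/mol above that of the endo methyl-bearing carbon at carbon path.

Next, the two paths that join C4 to C5, each set against the same reference. The barrier in electronic energy above the separated molecules at ωB97M-V/def2-TZVP//B3LYP-D3(BJ)/def2-SVP in the gas phase of the exo methyl-bearing carbon at oxygen path lies 4.4 kcal/mol above that of the endo methyl-bearing carbon at carbon path. The barrier in electronic energy above the separated molecules at ωB97M-V/def2-TZVP//B3LYP-D3(BJ)/def2-SVP in the gas phase of the endo methyl-bearing carbon at oxygen path lies 10.4 kcal/mol above that of the endo methyl-bearing carbon at carbon path.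

How evenly do the two forming bonds share the work on each path? In rising order of the synchronicity at the transition state: the endo methyl-bearing carbon at carbon path, 0.81, and the exo methyl-bearing carbon at carbon path, 0.86, about the same; the exo methyl-bearing carbon at oxygen path, 0.94, and the endo methyl-bearing carbon at oxygen path, 0.96, about the same.

Now the products. Once the ring is closed, the calculation has a reaction energy on the exo methyl-bearing carbon at oxygen path of -31.4 kcal/mol in electronic energy between the separate, relaxed molecules of the two sides at ωB97M-V/def2-TZVP//B3LYP-D3(BJ)/def2-SVP in the gas phase. The other exo pairing comes with a reaction energy on the exo methyl-bearing carbon at carbon path of -36.4 kcal/mol in electronic energy between the separate, relaxed molecules of the two sides at ωB97M-V/def2-TZVP//B3LYP-D3(BJ)/def2-SVP in the gas phase. On the endo side, the ring with the methyl-bearing carbon at oxygen shows a reaction energy on the endo methyl-bearing carbon at oxygen path of -30.4 kcal/mol in electronic energy between the separate, relaxed molecules of the two sides at ωB97M-V/def2-TZVP//B3LYP-D3(BJ)/def2-SVP in the gas phase. The remaining endo ring shows a reaction energy on the endo methyl-bearing carbon at carbon path of -36.4 kcal/mol in electronic energy between the separate, relaxed molecules of the two sides at ωB97M-V/def2-TZVP//B3LYP-D3(BJ)/def2-SVP in the gas phase.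

Does the reaction energy go along with the barrier here?

Among the four paths, in every pair that differs in both, the lower barrier in electronic energy above the separated molecules at ωB97M-V/def2-TZVP//B3LYP-D3(BJ)/def2-SVP in the gas phase goes with the lower reaction energy between the separate, relaxed molecules of the two sides; in two further pairs the barrier differs though the reaction energy does not.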